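Let us start with the groups you can read off this drawing: `CC(=O)[N-:3][N+:7](C)=[CH2:5].C1CC1[CH:8]=[CH2:9]>>CC(=O)[N:3]1[N:7](C)[CH2:5][C@@H:8](C2CC2)[CH2:9]1`. As drawn, from left to right, this step is a 1,3-dipolar cycloaddition of an azomethine imine to an alkene. What sits on the reacting atoms of the first molecule? N3 carries an acetyl group and the formal negative charge, and it is bonded to N7. N7 carries a methyl group and the formal positive charge, and a double bond joins it to C5, a methylene end. And the second molecule? Here C8 bears a cyclopropyl group and one hydrogen, and C9 is the methylene end of its double bond to C8. Which bonds change? Two bonds form, C5-C8 and N3-C9. C5-N7 drops to a single bond, and C8-C9 drops to a single bond. What do you get? You get a neutral product with a ring of five atoms, running N3, N7, C5, C8, C9 and back to N3. C8 is now a stereocentre, with C5, C9, the cyclopropyl group and one hydrogen around it. A barrier is counted from the separated molecules; no structure was relaxed in a solvent model: each such model acts on the gas-phase geometries as they are; barriers are told in electronic energy, at B3LYP-D3(BJ)/def2-SVP. The transition state computed for this step is the endo one. This step has a barrier of 10.2 kcal/mol in a conductor-like polarizable continuum model of acetonitrile and one of 9.8 kcal/mol in the SMD (solvation model based on density) continuum model of acetonitrile: the change of model shifts the barrier by -0.4 kcal/mol. With 247 steps of this class counted, a median shift of -0.7 kcal/mol is found, and a span of -1.2 kcal/mol to -0.4 kcal/mol for eight of ten; this step, itself counted, lies at the upper edge of that span. With a further step of the class in view, take 0.7 kcal/mol off its barrier in the conductor-like model of acetonitrile to estimate the one in the SMD model of acetonitrile; that estimate has a margin of 0.5 kcal/mol (so far does the span reach from its median); that margin is on the change of model alone; at 0.5 kcal/mol the margin is over half of the median's 0.7 kcal/mol: the rule says which way the barrier shifts rather than how far. Taking this step as the case, 10.2 kcal/mol less 0.7 kcal/mol is 9.5 kcal/mol, while the SMD model of acetonitrile gives 9.8 kcal/mol, a distance of 0.3 kcal/mol, inside the margin; had nothing been taken off, 0.4 kcal/mol would lie between the two.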